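`O=c1o[cH:1][c:6](C(F)(F)F)[cH:7][cH:3]1.c1ccc([C:8]#[CH:2])nc1>>O=C1O[C@H:1]2[C:6](C(F)(F)F)=[CH:7][C@@H:3]1[C:8](c1ccccn1)=[CH:2]2`

`O=c1o[cH:1][c:6](C(F)(F)F)[cH:7][cH:3]1.CC(C)(C)[C:8]#[CH:2]>>CC(C)(C)[C:8]1=[CH:2][C@H:1]2OC(=O)[C@@H:3]1[CH:7]=[C:6]2C(F)(F)F`

The two reactions drawn here belong to one class: read from left to right, each is a Diels-Alder reaction of a 2-pyrone with an alkyne.

The pyrone is the same in both reactions: a six-membered ring of five carbons and one oxygen, with a carbonyl group beside the ring oxygen. The ring oxygen is bonded to C1, and the ring runs on through C6 and C7 to C3, which is bonded to the carbonyl carbon. C6 carries a trifluoromethyl group. The partner in each case is a terminal alkyne, with a hydrogen on C2 and a substituent on C8.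

The same two bonds form in the 2-pyridyl member and the tert-butyl member: C3-C8 and C1-C2. No bond breaks. C6-C1 and C3-C7 drop to single bonds, C7-C6 rises to a double bond, and the triple bond C8-C2 is a double bond in the product.

The one group that is changed is the substituent on C8. In the 2-pyridyl member it is a pyridine ring, joined through the ring carbon next to its nitrogen. In the tert-butyl member it is a carbon bearing three methyl groups. In both, the group sits directly on an atom that gains a bond.

Each product is a bicyclic lactone with C1 and C3 as bridgeheads. Three two-atom bridges join them: the ring oxygen with the carbonyl carbon, C7-C6, and C8-C2.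

The two barriers have one kind of zero: the separated molecules; the kind of energy and the level stay the same throughout: electronic energy, at B3LYP-D3(BJ)/def2-SVP; no structure is optimised anew in the solvent model: the geometries are the gas-phase ones; gaps of 1.0 kcal/mol or less are left uncalled. In the gas phase the barrier is 14.7 kcal/mol for the 2-pyridyl member and 17.1 kcal/mol for the tert-butyl member: the 2-pyridyl member has the lower one, by 2.4 kcal/mol. The barriers in a conductor-like polarizable continuum model of acetonitrile are 16.6 kcal/mol for the 2-pyridyl member and 17.8 kcal/mol for the tert-butyl member; between the two lies a gap of 1.2 kcal/mol, the 2-pyridyl member being the lower. The 2-pyridyl member's barrier moves by +1.9 kcal/mol from the gas phase to the conductor-like model of acetonitrile, the tert-butyl member's by +0.7 kcal/mol; with its sign, as the tert-butyl member's barrier less the 2-pyridyl member's, the gap reads +2.4 kcal/mol and then +1.2 kcal/mol: a move of 1.2 kcal/mol. Across 533 counted pairs of 315 reactions in this class, barriers move by 1.2 kcal/mol in the median, gaps by 0.5 kcal/mol, each taken without its sign; in eight of ten pairs the gap moves by 0.9 kcal/mol at most; of the 344 pairs whose gap is called in the gas phase, the order is kept in the conductor-like model of acetonitrile by 308, turned round by none and too close to call for 36; the count holds this pair too. Where a further pair of the class comes in, the gap in the conductor-like model of acetonitrile is estimated as the gap in the gas phase, plus or minus 0.9 kcal/mol in eight cases of ten; a single barrier is another matter: its median move, 1.2 kcal/mol, is at least twice the gap's, 0.5 kcal/mol; what is counted is how the change of medium carries through a pair, not the error of the continuum model. The gap of this pair moves by 1.2 kcal/mol, which lies beyond the 0.9 kcal/mol of eight in ten; and the order stands: the lower barrier is the 2-pyridyl member's in the gas phase and in the conductor-like model of acetonitrile.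

How often such an estimate holds was counted on some computed cases of the class; for further cases it may hold less often.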